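`[H]/N=[C:3](/N)[CH:8]=O.C[CH2:5]C`

The bonds to be made and broken all run among four named atoms, C3, C5, H5 and C8, in `[H]/N=[C:3](/N)[CH:8]=O.C[CH2:5]C>>C[CH:5](C)[CH:8]=O.[H]/N=[CH:3]/N`. The class of this step gathers steps that start from two molecules, drawn from a public data set and recomputed at one level, in each of which, as here, a carbon-carbon bond forms, a carbon-hydrogen bond forms, a carbon-carbon bond breaks and a carbon-hydrogen bond breaks. For the class it counts which bonds change and which of them share an atom, nothing else in the molecules; no member has more than 10 non-hydrogen atoms.

One molecule is built on C3, which carries a double bond to an imine nitrogen bearing one hydrogen, a single bond to an amino group, and a single bond to C8. C8 is a formyl carbon, with one hydrogen and a double bond to oxygen. The other molecule is propane. C5 is its central carbon, flanked by two methyl groups and holding two hydrogens, and H5 is one of those two. Of the four reacting atoms, C3 is the one with nitrogen on it and C8 the one with oxygen on it. On the propane side, C5-H5 breaks and C5-C8 forms. On the other side, C3-C8 breaks and H5-C3 forms. At the saddle point the reacting atoms C3, C8, C5 and H5 form a ring of four atoms. The new bonds give two products: isobutyraldehyde, whose C5 now bears the formyl carbon C8 in place of H5, and formamidine, whose C3 now bears the former H5 in place of the formyl group.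

B3LYP-D3(BJ)/def2-SVP for energies, geometries and harmonic frequencies alike, ideal gases at 298.15 K and 1 atm each; in this class two molecules meet at the saddle point, and barriers count from the separated molecules. A free energy of activation holds more than the electronic barrier: the changes in zero-point energy and thermal enthalpy, and the entropy change times minus the temperature. This step's barrier is 74.4 kcal/mol in electronic energy and 85.5 kcal/mol in free energy: a correction of +11.1 kcal/mol. By itself the entropy term is +12.7 kcal/mol: two molecules that moved freely are one unit at the saddle point, and that motion is now vibration. 85 steps of the class are counted: their median correction is +9.8 kcal/mol, and four of five run from +8.4 kcal/mol to +11.1 kcal/mol; this step's correction lies at the upper end of that range. To estimate a further step of this class, add 9.8 kcal/mol to its electronic barrier and expect to be within 1.4 kcal/mol, as for at least four in five counted steps. 74.4 kcal/mol plus 9.8 kcal/mol makes 84.2 kcal/mol; computed: 85.5 kcal/mol; the gap, 1.3 kcal/mol, lies inside the margin.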